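Here is what the forecaster saw: `O=c1o[cH:4][cH:5][cH:7][cH:1]1.CC[C:3](C=O)=[CH2:6]>>CC[C@:3]1(C=O)[C@@H:4]2OC(=O)[C@@H:1]([CH:7]=[CH:5]2)[CH2:6]1`. The forecaster thought of the ring at once. It pictured that ring as the four-carbon unit, with C4 and C1 as its two ends.

I read the drawing myself before going on. The step drawn here, read from left to right, is a Diels-Alder reaction of a 2-pyrone with an alkene. Partner A is `O=c1[cH:1][cH:7][cH:5][cH:4]o1`, which bears C1, C4, C5 and C7, and partner B is `[CH2:6]=[C:3](C=O)CC`, which bears C3 and C6. The ring has six atoms. C1 sits beside the ring carbonyl carbon. C4 sits beside the ring oxygen. C5 and C7 link those two ends. On the other molecule, C3 bears the ethyl group and the aldehyde group, and C6 is a bare methylene end. Two bonds form, C1-C6 and C4-C3. C6-C3 drops to a single bond. C7-C5 rises to a double bond.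

Now the forecaster's line of thought. The forecaster mistakenly reasoned that the ring oxygen would enrich C4, though the end that this oxygen enriches is C1. It reasoned that the aldehyde group would make C6 the electrophilic end. On the mistaken premise about the ring oxygen, that pairing would favour C4 reaching C6. From the same premise, the forecaster wrongly concluded that the drawn pairing of ends would be a poor electronic match. It argued that this supposed mismatch should push the barrier up. C3 would become a quaternary centre, and the forecaster argued that this should raise the barrier further. The same centre should hold C4-C3 back. The forecaster expected C1-C6 to be the more formed bond. It expected C4-C3 to be still long at the transition state. The forecaster judged the transition state to be central overall, with the advanced C1-C6 bond making up for the distant C4-C3 bond.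

I turn to the calculation and take the two forming bonds one at a time. The optimised saddle point has C1-C6 measuring 2.02 Å at the transition state. The forecast of 2.15 Å for C1-C6 was 0.13 Å too long, which counts as a hit. I go to the other new bond. Here the structure shows C4-C3 measuring 2.41 Å. The forecast of 2.70 Å for C4-C3 was 0.29 Å too long. Then I check where both bonds end up: C1-C6 measuring 1.56 Å at the product end of the path, and C4-C3 measuring 1.57 Å.

I want a second yardstick. By bond order is meant the Wiberg bond order in the IAO basis, by charge the IAO charge, at B3LYP-D3(BJ)/def2-SVP. The forming bonds stand at a C1-C6 bond order of 0.50 at the transition state and a C4-C3 bond order of 0.27. C1-C6 has made 52% of its change in bond order, and C4-C3 has made 29% of its change in bond order. The ring carries its own changes. I note a C7-C5 bond order of 1.49, a C1-C7 bond order of 1.29 and a C5-C4 bond order of 1.38. On partner B I note a C6-C3 bond order of 1.35.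

Where does the transition state sit? The two forming bonds have made 40% of their change in bond order on average. The blind forecast that the transition state would be central holds: the transition state is central. At the transition state, C1-C6 is further along than C4-C3. Along the path the bonds change in one stage. The saddle point carries a single imaginary frequency of 495i cm-1. C1-C6 makes up 73% of the stretching of the two forming bonds in the imaginary mode, and C4-C3 makes up 27% of the stretching of the two forming bonds in the imaginary mode.

Which way does charge go? Partner A has given up 0.08 e of charge at the transition state, and partner B has taken up 0.08 e of charge at the transition state. I look at the orbitals too. The gap from the HOMO of partner B to the LUMO of partner A at B3LYP-D3(BJ)/def2-SVP, 5.2 eV, is larger than the gap from the HOMO of partner A to the LUMO of partner B at B3LYP-D3(BJ)/def2-SVP, 4.8 eV.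

Now I am ready for energies. Here the level is B3LYP-D3(BJ)/def2-TZVP//B3LYP-D3(BJ)/def2-SVP in the gas phase, energies are told in free energy (harmonic, 1 M) and a barrier is measured from the complex of the two partners, save where something else is named. I start with the step as a whole, which comes to a -3.3 kcal/mol reaction energy at B3LYP-D3(BJ)/def2-TZVP//B3LYP-D3(BJ)/def2-SVP in the gas phase, in free energy (harmonic, 1 M), between the minima at the two ends of the path. What does reshaping the partners cost? The electronic distortion energy of partner B at B3LYP-D3(BJ)/def2-SVP in the gas phase, 16.2 kcal/mol, is smaller than that of partner A, 20.8 kcal/mol. The reshaped partners then meet with an electronic interaction energy of -23.0 kcal/mol between the two distorted partners at the transition state at B3LYP-D3(BJ)/def2-SVP in the gas phase. The 20.8 kcal/mol of electronic energy to distort partner A, the 16.2 kcal/mol of electronic energy to distort partner B and the electronic interaction energy of -23.0 kcal/mol between them add up to the barrier of 14.0 kcal/mol in electronic energy above the separated molecules at B3LYP-D3(BJ)/def2-SVP in the gas phase.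

One energy remains. The step has a barrier of 25.3 kcal/mol at B3LYP-D3(BJ)/def2-TZVP//B3LYP-D3(BJ)/def2-SVP in the gas phase, in free energy (harmonic, 1 M), above the complex of the two partners. The blind forecast of 27.0 kcal/mol for the barrier in free energy (harmonic, 1 M) above the complex of the two partners at B3LYP-D3(BJ)/def2-TZVP//B3LYP-D3(BJ)/def2-SVP in the gas phase was 1.7 kcal/mol too high, which counts as a hit. On the same geometries the more reliable ωB97M-V/def2-TZVP puts this step's reaction energy about 13 kcal/mol lower than B3LYP-D3(BJ)/def2-TZVP does, which would make it about -16 kcal/mol in free energy.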